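`N#C[C:8]#[N+:9][O-:4].C[C:7]1=[CH:6]CCC1=O`

One reactant never changes: in `N#C[C:8]#[N+:9][O-:4]`, C8 bears a cyano group and is triply bonded to N9, and N9 carries O4. The other reactant is a five-membered ring ketone with a double bond between C6 and C7. C6 bears one hydrogen and a ring methylene group, whereas C7 bears the group that varies and is bonded directly to the carbonyl carbon of the ring. For the methyl member the whole step is written `N#C[C:8]#[N+:9][O-:4].C[C:7]1=[CH:6]CCC1=O>>C[C@:7]12C(=O)CC[C@H:6]1[O:4][N:9]=[C:8]2C#N`. Two bonds form, C8-C7 and O4-C6, and the reacting atoms C8, N9, O4, C6 and C7 form a ring of five atoms at the transition state. C7-C6 drops to a single bond, and C8-N9 is drawn as a double bond in the product. The new ring is fused to the ketone ring at C6 and C7, and C7 ends up bonded to four atoms other than hydrogen.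

The five members, in turn, are methyl `C[C:7]1=[CH:6]CCC1=O`, methoxycarbonyl `COC(=O)[C:7]1=[CH:6]CCC1=O`, bromo `O=C1CC[CH:6]=[C:7]1Br`, cyano `N#C[C:7]1=[CH:6]CCC1=O` and methoxy `CO[C:7]1=[CH:6]CCC1=O`. The varied group sits directly on a reacting atom, the carbon that receives C8. Three of the groups are attached to C7 through carbon: methyl, methoxycarbonyl and cyano. The methoxycarbonyl and cyano groups hold a multiple bond at that attached carbon, while the methyl group holds only single bonds. The bromo member has bromine on C7, and the methoxy member has oxygen there.

The forecaster thought that both reactants would be electron-poor and that the orbital gap would give no clear help. It reasoned that the ranking would turn on how the group delocalises developing charge at C7, on how much it stabilises the starting alkene, and on its size where C8 arrives. The forecaster expected that the slender cyano group would give the lowest barrier through conjugation with the partial bond forming at C7. The forecaster thought that bromine would come close behind, being polarisable and withdrawing at no conformational cost. The methoxycarbonyl group was expected to sit in the middle, since it should help by conjugation yet its size should hinder the arriving C8. The methyl group would offer no conjugative help and would add size at the forming quaternary centre, which should raise the barrier. The forecaster argued that the methoxy group would give the highest barrier, because its lone pair would stabilise the starting alkene through push-pull conjugation with the ketone (a mistaken premise, since the methoxy group and the carbonyl both sit on C7 and are only cross-conjugated) and that stabilisation would have to be paid back on the way to the transition state. That group would also take up room at C7.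

What follows is electronic energy at ωB97M-V/def2-TZVP on geometries from B3LYP-D3(BJ)/def2-SVP in the gas phase wherever nothing else is named, with each barrier counted from the separated molecules. The blind forecast that the barriers would rise in the order the cyano member, the bromo member, the methoxycarbonyl member, the methyl member and the methoxy member does not hold: in rising order of the barrier in electronic energy above the separated molecules at ωB97M-V/def2-TZVP//B3LYP-D3(BJ)/def2-SVP in the gas phase: the methoxycarbonyl member, 11.9 kcal/mol; the methyl member, 14.0 kcal/mol, and the cyano member, 14.8 kcal/mol, and the bromo member, 15.0 kcal/mol, about the same; the methoxy member, 16.5 kcal/mol. The members are separated by a range of 4.6 kcal/mol between the lowest and the highest value of the barrier in electronic energy above the separated molecules at ωB97M-V/def2-TZVP//B3LYP-D3(BJ)/def2-SVP in the gas phase in the series.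

Now the reaction energies. In rising order of the reaction energy in electronic energy between the separate, relaxed molecules of the two sides at ωB97M-V/def2-TZVP//B3LYP-D3(BJ)/def2-SVP in the gas phase: the methoxycarbonyl member, -47.5 kcal/mol, and the methyl member, -46.9 kcal/mol, about the same; the bromo member, -44.9 kcal/mol; the methoxy member, -42.0 kcal/mol; the cyano member, -40.4 kcal/mol. Does the reaction energy go along with the barrier here? Among the five members, in five of the six pairs that differ in both, the lower barrier in electronic energy above the separated molecules at ωB97M-V/def2-TZVP//B3LYP-D3(BJ)/def2-SVP in the gas phase goes with the lower reaction energy between the separate, relaxed molecules of the two sides, in the other one with the higher; in one further pair the barrier differs though the reaction energy does not.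

Next comes the length of C8-C7 at the transition state. In rising order of the length of C8-C7 at the transition state: the bromo member, 2.21 Å, and the cyano member, 2.23 Å, and the methyl member, 2.23 Å, and the methoxycarbonyl member, 2.24 Å, about the same; the methoxy member, 2.30 Å. How far have the two new bonds come at that point? The bond orders are of Wiberg's kind, in the IAO basis and the charges are IAO charges, at B3LYP-D3(BJ)/def2-SVP. The transition state is early in all five members. C8-C7 has covered 28% of the way to its product bond order at the transition state of the methyl member, and O4-C6 has covered 25% of the way to its product bond order. With bromine on C7, C8-C7 has covered 29% of the way to its product bond order at the transition state of the bromo member, and O4-C6 has covered 28% of the way to its product bond order. At the transition state of the bromo member, C8-C7 and O4-C6 are about equally far along. With the methoxy group on C7, C8-C7 has covered 26% of the way to its product bond order at the transition state of the methoxy member, and O4-C6 has covered 30% of the way to its product bond order. O4-C6 and C8-C7 are about equally far along at the transition state of the methoxy member.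

The charges on the two alkene carbons remain, and C7, the atom that carries the varied group, stands at the start of that question. Among the groups attached through carbon, the optimised structures have C7 with a charge of -0.05 e at the transition state of the methyl member, C7 with a charge of -0.13 e at the transition state of the methoxycarbonyl member and C7 with a charge of -0.12 e at the transition state of the cyano member. With bromine and oxygen as the attached atoms, they have C7 with a charge of -0.15 e at the transition state of the bromo member and C7 with a charge of 0.14 e at the transition state of the methoxy member. Does the charge on C7 go along with the barrier here? Among the five members, in every pair that differs in both, the lower barrier in electronic energy above the separated molecules at ωB97M-V/def2-TZVP//B3LYP-D3(BJ)/def2-SVP in the gas phase goes with the more negative charge on C7 at the transition state; in two further pairs the barrier differs though that charge does not.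

C6, the carbon that bonds to O4, comes next. The three members with carbon attached to C7 show C6 with a charge of -0.07 e at the transition state of the methyl member, C6 with a charge of -0.03 e at the transition state of the methoxycarbonyl member and C6 with a charge of -0.03 e at the transition state of the cyano member. With bromine and oxygen as the attached atoms, the structures show C6 with a charge of -0.06 e at the transition state of the bromo member and C6 with a charge of -0.09 e at the transition state of the methoxy member. And the charge on C6? Among the five members, in every pair that differs in both, the lower barrier in electronic energy above the separated molecules at ωB97M-V/def2-TZVP//B3LYP-D3(BJ)/def2-SVP in the gas phase goes with the less negative charge on C6 at the transition state; in two further pairs the barrier differs though that charge does not.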